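`N#C[C:2]([CH:7]=[CH2:5])=[CH2:8].C1CC1[CH:3]=[O:9]`

The bonds to be made are C5-C3 and C8-O9, and the reaction as drawn carries both pairs of labels: `N#C[C:2]([CH:7]=[CH2:5])=[CH2:8].C1CC1[CH:3]=[O:9]>>N#C[C:2]1=[CH:7][CH2:5][C@@H:3](C2CC2)[O:9][CH2:8]1`.

The step drawn here, read from left to right, is a hetero-Diels-Alder reaction of a diene with a heterodienophile.

Which molecules meet on the left? One is the diene, a chain of four carbons in the sequence C8, C2, C7, C5, with double bonds at its two ends and a cyano group on C2. The other is an aldehyde: C3 carries O9 through a double bond, along with one hydrogen and a cyclopropyl ring.

Which bonds change? C5-C3 forms between a methylene end of the diene and the aldehyde carbon. C8-O9 forms between the other methylene end and the aldehyde oxygen. No link between two atoms is lost outright. Each of C3-O9, C2-C8 and C5-C7 drops to a single bond, and C7-C2 rises to a double bond.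

What stands on the right? It is one molecule, built on a six-membered ring of five carbons and the oxygen O9.

What sits at the reacting atoms? The cyano group now stands on a ring carbon of the double bond. C3 bears the cyclopropyl ring and one hydrogen, and the drawing gives this atom one defined configuration.

The comparison is of electronic energies in the gas phase; one set of geometries, optimised at B3LYP-D3(BJ)/def2-SVP, serves both levels; each reaction energy is taken between the separate, relaxed molecules of the two sides.

The reaction energy of this step is -25.1 kcal/mol at B3LYP-D3(BJ)/def2-SVP, -18.9 kcal/mol at B3LYP-D3(BJ)/def2-TZVP: a shift of +6.2 kcal/mol.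

In this class, with 648 steps counted, the median shift is +6.6 kcal/mol, with eight of ten between +4.2 kcal/mol and +7.8 kcal/mol; among those counted, this step lies inside that span.

Given a further step of the class, add 6.6 kcal/mol to its reaction energy at B3LYP-D3(BJ)/def2-SVP to estimate the one at B3LYP-D3(BJ)/def2-TZVP, usually to within 2.4 kcal/mol, that span's farthest reach from its median; such a margin covers the move from one level to the other and says nothing of the error left at the second.

For this step the rule yields -25.1 kcal/mol plus 6.6 kcal/mol, that is -18.5 kcal/mol; the value computed at B3LYP-D3(BJ)/def2-TZVP is -18.9 kcal/mol, 0.4 kcal/mol away, inside the margin.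

How often such an estimate holds was counted on some computed cases of the class; for further cases it may hold less often.

With the geometries unchanged, a better level, ωB97M-V/def2-TZVP, gives this step a reaction energy of -25.9 kcal/mol.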